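Six reacting atoms make up the ring at the saddle point of `C[C:1]1=[CH:8]CC[CH:7]=[CH:2]1.CCC[CH:3]=[O:6]>>CCC[C@@H:3]1[C@@H:8]2CC[C@@H:7]([CH:2]=[C:1]2C)[O:6]1`, and they run C8, C1, C2, C7, O6, C3. As drawn, from left to right, this step is a hetero-Diels-Alder reaction of a diene with a heterodienophile.

Reading the drawing: the ring of `C[C:1]1=[CH:8]CC[CH:7]=[CH:2]1` has six carbons, with a methyl group on C1 and the double bonds C8-C1 and C2-C7. `CCC[CH:3]=[O:6]` carries its carbon-oxygen double bond, C3-O6, at the end of a propyl chain. Two bonds form, C8-C3 and C7-O6. C8-C1 drops to a single bond, C2-C7 drops to a single bond, C3-O6 drops to a single bond, and C1-C2 rises to a double bond. In the product `CCC[C@H:3]1[O:6][C@@H:7]2[CH:2]=[C:1](C)[C@H:8]1CC2`, the remaining carbon-carbon double bond lies between C1 and C2, and O6 bridges C3 and C7. The saddle point in these notes is the exo one, with propyl as the reference group.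

The saddle point and the minima on both sides were optimised at B3LYP-D3(BJ)/def2-SVP, and every other level here is a single point on those geometries. How high is the barrier? How much does the number change from level to level? And what happens to the reaction energy?

For the bookkeeping: unless something else is named, barriers are counted from the separated molecules and given in electronic energy, in the gas phase, at B3LYP-D3(BJ)/def2-SVP.

Shifts come next. Keeping the functional of the geometry and changing the basis set: set against B3LYP-D3(BJ)/def2-SVP, B3LYP-D3(BJ)/def2-TZVP//B3LYP-D3(BJ)/def2-SVP raises the barrier, counted from the separated molecules, by 4.2 kcal/mol; both barriers are in electronic energy in the gas phase. Changing both functional and basis set: set against B3LYP-D3(BJ)/def2-SVP, M06-2X/6-31G(d)//B3LYP-D3(BJ)/def2-SVP raises the barrier, counted from the separated molecules, by 2.8 kcal/mol; both barriers are in electronic energy in the gas phase. A third functional, on the basis set of the first shift: set against B3LYP-D3(BJ)/def2-SVP, ωB97M-V/def2-TZVP//B3LYP-D3(BJ)/def2-SVP raises the barrier, counted from the separated molecules, by 5.8 kcal/mol; both barriers are in electronic energy in the gas phase. A fourth functional, on a basis set new to these notes: set against B3LYP-D3(BJ)/def2-SVP, ωB97X-D/6-311+G(d,p)//B3LYP-D3(BJ)/def2-SVP raises the barrier, counted from the separated molecules, by 6.1 kcal/mol; both barriers are in electronic energy in the gas phase. That same functional, on the basis set of the first shift: set against B3LYP-D3(BJ)/def2-SVP, ωB97X-D/def2-TZVP//B3LYP-D3(BJ)/def2-SVP raises the barrier, counted from the separated molecules, by 7.5 kcal/mol; both barriers are in electronic energy in the gas phase.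

Now the barriers themselves, in the same order of levels. The starting figure is a barrier of 20.1 kcal/mol at B3LYP-D3(BJ)/def2-SVP in the gas phase, in electronic energy, above the separated molecules. With the basis set changed, the calculation has a barrier of 24.3 kcal/mol at B3LYP-D3(BJ)/def2-TZVP//B3LYP-D3(BJ)/def2-SVP in the gas phase, in electronic energy, above the separated molecules. The next entry is a barrier of 22.9 kcal/mol at M06-2X/6-31G(d)//B3LYP-D3(BJ)/def2-SVP in the gas phase, in electronic energy, above the separated molecules. The third functional brings a barrier of 25.9 kcal/mol at ωB97M-V/def2-TZVP//B3LYP-D3(BJ)/def2-SVP in the gas phase, in electronic energy, above the separated molecules. One functional covers the remaining pair of levels. On its first basis set the saddle point carries a barrier of 26.2 kcal/mol at ωB97X-D/6-311+G(d,p)//B3LYP-D3(BJ)/def2-SVP in the gas phase, in electronic energy, above the separated molecules. On its second, the entry is a barrier of 27.6 kcal/mol at ωB97X-D/def2-TZVP//B3LYP-D3(BJ)/def2-SVP in the gas phase, in electronic energy, above the separated molecules.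

Now the reaction energies, in the same order. The level of the geometry gives a -18.3 kcal/mol reaction energy at B3LYP-D3(BJ)/def2-SVP in the gas phase, in electronic energy, between the separate, relaxed molecules of the two sides. The change of basis set brings a -11.6 kcal/mol reaction energy at B3LYP-D3(BJ)/def2-TZVP//B3LYP-D3(BJ)/def2-SVP in the gas phase, in electronic energy, between the separate, relaxed molecules of the two sides. Next stands a -24.7 kcal/mol reaction energy at M06-2X/6-31G(d)//B3LYP-D3(BJ)/def2-SVP in the gas phase, in electronic energy, between the separate, relaxed molecules of the two sides. Then comes a -20.1 kcal/mol reaction energy at ωB97M-V/def2-TZVP//B3LYP-D3(BJ)/def2-SVP in the gas phase, in electronic energy, between the separate, relaxed molecules of the two sides. The shared functional has a -18.4 kcal/mol reaction energy at ωB97X-D/6-311+G(d,p)//B3LYP-D3(BJ)/def2-SVP in the gas phase, in electronic energy, between the separate, relaxed molecules of the two sides. On its second basis set, the entry is a -17.4 kcal/mol reaction energy at ωB97X-D/def2-TZVP//B3LYP-D3(BJ)/def2-SVP in the gas phase, in electronic energy, between the separate, relaxed molecules of the two sides.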